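`CS[c:9]1o[cH:3][cH:4][cH:1]1.C1CC1[CH:5]=[O:7]`

Two bonds have to be made: C9-C5 forms and C3-O7 forms. Three drawn bonds drop to a single bond, namely C9-C1, C4-C3 and C5-O7, and C1-C4 rises to a double bond.

The ring partner is `CS[c:9]1o[cH:3][cH:4][cH:1]1`, a furan. Its five-membered ring runs through C9, C1, C4, C3 and an unlabelled oxygen bonded to both C9 and C3. C9 carries the methylthio group, with the sulfur attached directly to this reacting carbon. C3, C4 and C1 each carry one hydrogen.

The other molecule is `C1CC1[CH:5]=[O:7]`, an aldehyde. C5 is the carbonyl carbon, O7 is its oxygen, and C5 also holds one hydrogen and a cyclopropyl ring. That three-membered ring is attached directly to C5, and none of its own bonds is among those that change.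

The reacting atoms C9, C1, C4, C3, O7 and C5 make up a ring of six atoms.

The product is `CS[C@@:9]12O[C@@H:3]([CH:4]=[CH:1]1)[O:7][C@@H:5]2C1CC1`, a bridged bicycle with C9 and C3 as its bridgeheads. Three bridges link them: C1 and C4, joined by the double bond; C5 and O7; and the furan oxygen alone. The methylthio group stays on C9, whose other neighbours are the bridging oxygen, C1 and C5. C3 keeps its hydrogen and now carries two oxygens, the bridging one and O7. C5 keeps its hydrogen and its cyclopropyl ring and stands between C9 and O7. The cyclopropyl-bearing carbon is therefore directly bonded to the carbon bearing the methylthio group. C9, C3 and C5 are drawn as stereocentres.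

A card of this reaction's class is counted over 32 reactions that we have computed ourselves, each with a path that joins its two ends; each is, as drawn, a hetero-Diels-Alder reaction of a diene with a heterodienophile; all of them are computed here along the path that takes the exo approach, and pair a furan with an aliphatic aldehyde. The level is ωB97M-V/def2-TZVP//B3LYP-D3(BJ)/def2-SVP in the gas phase, the energies are electronic, and a barrier counts from the separated molecules. On the card the middle eight tenths of the barriers run from 15.7 kcal/mol to 29.3 kcal/mol, around a median of 26.4 kcal/mol. With each member left out in turn, the median of the others misses its barrier by 4.7 kcal/mol on the mean and comes within two kcal/mol for 38% of them. Left out in its turn, this reaction is given 26.3 kcal/mol. Calculated, the barrier is 31.0 kcal/mol. Against the card's middle eight tenths this barrier lies over the span's upper end. At 4.7 kcal/mol too low, the estimate's miss is about as large as the card's mean error of 4.7 kcal/mol. At the saddle point, for C9-C5 eight of ten of the card's reactions have 1.82 Å to 1.96 Å, the card estimates 1.86 Å, and the calculation gives 1.96 Å; for C3-O7 eight of ten of the card's reactions have 1.90 Å to 2.10 Å, the card estimates 2.01 Å, and the calculation gives 1.91 Å. By how far its bonds have changed, this is a central transition state.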